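`N#C[C:6]#[N+:8][O-:4].COC(=O)[C:9]1=[CH:5]C(=O)C=CC1=O`

Let us start at the board with what is drawn. In one molecule, C9 carries the ester group and sits in a six-membered ring with two ring carbonyl groups. C5, its double-bond neighbour, carries a hydrogen, and each of these two carbons has a ring carbonyl group next to it. In the other molecule, C6 carries the cyano group and is triple-bonded to N8, which carries the positive charge and holds O4, with its negative charge. We write the step as `N#C[C:6]#[N+:8][O-:4].COC(=O)[C:9]1=[CH:5]C(=O)C=CC1=O>>COC(=O)[C@@:9]12C(=O)C=CC(=O)[C@@H:5]1[O:4][N:8]=[C:6]2C#N`.

The step drawn here, read from left to right, is a 1,3-dipolar cycloaddition of a nitrile oxide to an alkene.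

Two bonds form, C6-C9 and O4-C5, and a ring of five atoms closes. C9-C5 drops to a single bond, and C6-N8 drops from a triple to a double bond. We follow the s-cis path, with the oxygen of the ester carbonyl on the same side of its bond to C9 as the double bond C9-C5.

What would we expect from the structures alone? The forecaster reasoned that both partners were electron-poor and that no strong donor-acceptor match would help. It thought the rate would depend mainly on the small linear dipole and the polarisation of the ring double bond. The forecaster judged that the s-cis path would suffer a small electrostatic repulsion between the ester oxygen and the dipole oxygen. Building a quaternary carbon at C9 was thought to add somewhat to the barrier. The forecaster reasoned that two pi bonds would turn into two sigma bonds. It thought that lost conjugation across the ring would reduce the energy released and that the cyano group would weaken the gain.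

The setting, unless another is named: electronic energy, ωB97M-V/def2-TZVP//B3LYP-D3(BJ)/def2-SVP, the gas phase, with a barrier measured from the separated molecules.

For this saddle point the calculation arrives at a barrier that comes to 12.0 kcal/mol above the separated molecules, in electronic energy at ωB97M-V/def2-TZVP//B3LYP-D3(BJ)/def2-SVP in the gas phase. The blind forecast of 11.0 kcal/mol for the barrier in electronic energy above the separated molecules at ωB97M-V/def2-TZVP//B3LYP-D3(BJ)/def2-SVP in the gas phase came out 1.0 kcal/mol too low, which counts as a hit.

Now we dress that bare number, one kind of energy at a time. With zero-point energy we write a barrier that comes to 11.8 kcal/mol above the separated molecules, in electronic energy with zero-point energy at ωB97M-V/def2-TZVP//B3LYP-D3(BJ)/def2-SVP in the gas phase. Enthalpy brings a barrier that comes to 11.4 kcal/mol above the separated molecules, in enthalpy at ωB97M-V/def2-TZVP//B3LYP-D3(BJ)/def2-SVP in the gas phase. The harmonic free energy gives a barrier that comes to 23.4 kcal/mol above the separated molecules, in free energy (harmonic, 1 atm) at ωB97M-V/def2-TZVP//B3LYP-D3(BJ)/def2-SVP in the gas phase.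

The treatment of low modes after Grimme gives each vibration an entropy between that of a harmonic oscillator and that of a free rotor, closer to the rotor the softer the vibration, while zero-point energy and enthalpy stay harmonic. With that treatment we have a barrier that comes to 24.1 kcal/mol above the separated molecules, in free energy (low modes after Grimme, 1 atm) at ωB97M-V/def2-TZVP//B3LYP-D3(BJ)/def2-SVP in the gas phase. A change of standard state leaves the harmonic treatment at a barrier that comes to 21.5 kcal/mol above the separated molecules, in free energy (harmonic, 1 M) at ωB97M-V/def2-TZVP//B3LYP-D3(BJ)/def2-SVP in the gas phase. The same change in the low-mode treatment gives a barrier that comes to 22.2 kcal/mol above the separated molecules, in free energy (low modes after Grimme, 1 M) at ωB97M-V/def2-TZVP//B3LYP-D3(BJ)/def2-SVP in the gas phase.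

Next we keep the geometries and swap the method. One set of structures, the saddle point and the minima on both sides as optimised at B3LYP-D3(BJ)/def2-SVP, gives a barrier in electronic energy above the separated molecules in the gas phase of 8.3 kcal/mol at B3LYP-D3(BJ)/def2-SVP, 16.5 kcal/mol at B3LYP/6-31G(d), 11.9 kcal/mol at B3LYP-D3(BJ)/def2-TZVP, 11.4 kcal/mol at PBE0-D3(BJ)/def2-TZVP and 12.0 kcal/mol at ωB97M-V/def2-TZVP. Set against the geometry's own level, going from B3LYP-D3(BJ)/def2-SVP to B3LYP/6-31G(d)//B3LYP-D3(BJ)/def2-SVP, in electronic energy in the gas phase, raises the barrier, counted from the separated molecules, by 8.2 kcal/mol. In the same way, going from B3LYP-D3(BJ)/def2-SVP to B3LYP-D3(BJ)/def2-TZVP//B3LYP-D3(BJ)/def2-SVP, in electronic energy in the gas phase, raises the barrier, counted from the separated molecules, by 3.6 kcal/mol. Likewise, going from B3LYP-D3(BJ)/def2-SVP to PBE0-D3(BJ)/def2-TZVP//B3LYP-D3(BJ)/def2-SVP, in electronic energy in the gas phase, raises the barrier, counted from the separated molecules, by 3.1 kcal/mol.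

Where does the step lead? We write down a reaction energy that comes to -24.2 kcal/mol between the minima at the two ends of the path, in electronic energy at B3LYP-D3(BJ)/def2-SVP in the gas phase. Next stands a reaction energy that comes to -36.8 kcal/mol between the minima at the two ends of the path, in electronic energy at ωB97M-V/def2-TZVP//B3LYP-D3(BJ)/def2-SVP in the gas phase. Then comes a reaction energy that comes to -42.3 kcal/mol between the separate, relaxed molecules of the two sides, in electronic energy at ωB97M-V/def2-TZVP//B3LYP-D3(BJ)/def2-SVP in the gas phase. The blind forecast of -31.0 kcal/mol for the reaction energy in electronic energy between the separate, relaxed molecules of the two sides at ωB97M-V/def2-TZVP//B3LYP-D3(BJ)/def2-SVP in the gas phase came out 11.3 kcal/mol too high.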